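In `c1cc([C@@H:8]([C:3]#[CH:1])[O:9][CH:7]=[CH2:5])ccn1>>c1cc([CH:8]=[C:3]=[CH:1][CH2:5][CH:7]=[O:9])ccn1`, the bond to be made is C5-C1 and the bond to be broken is O9-C8. As drawn, from left to right, this step is a propargyl Claisen-type [3,3]-sigmatropic rearrangement to an allene.

The reactant is an ether with two different carbons on its oxygen, O9. On one side O9 is joined to C7, the inner carbon of a vinyl group; C7 carries one hydrogen and is double-bonded to C5, the methylene end of that group. On the other side O9 is joined to C8, a stereocentre as drawn. C8 carries one hydrogen, a pyridine ring attached through the carbon opposite the ring nitrogen, and the alkyne carbon C3. C3 is triple-bonded to C1, and C1 carries one hydrogen at the end of the chain. The reacting atoms run in an open chain from C1 through C3, C8, O9 and C7 to C5, and the two ends of that chain, C1 and C5, are the atoms that become bonded. At the saddle point the reacting atoms form a ring of six atoms.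

Four other bonds change order in the drawn structures. C7-O9 rises to a double bond, and C5-C7 drops to a single bond. C8-C3 rises to a double bond, and C3-C1, a triple bond in the reactant, drops to a double bond.

The product has an allene unit across C8, C3 and C1 and an aldehyde group at C7. C8 now bears its hydrogen and the pyridine ring with no stereo mark as drawn, and C1 bears its hydrogen and the methylene carbon C5, which links the allene unit to the aldehyde carbon C7.

Geometries from B3LYP-D3(BJ)/def2-SVP; on them electronic energies in the gas phase, barriers from the reactant at its lowest located minimum. 26.0 kcal/mol at B3LYP/def2-SVP, 24.7 kcal/mol at B3LYP-D3(BJ)/def2-SVP: this step's barrier moves by -1.3 kcal/mol between the two. Of its class 112 steps are computed alike: for them that move has a median of -2.3 kcal/mol, and eight of ten lie between -3.9 kcal/mol and -1.1 kcal/mol: this step lies inside that span. For a next step of this class computed alike: add the class's median to the barrier at B3LYP/def2-SVP and allow for 1.6 kcal/mol: so near the sum came to the barrier at B3LYP-D3(BJ)/def2-SVP in eight of ten or more of these steps. On this step itself 26.0 kcal/mol with the median added gives 23.7 kcal/mol, 1.0 kcal/mol from the 24.7 kcal/mol at B3LYP-D3(BJ)/def2-SVP: within that allowance.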